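`[CH3:10][n:9]1[c:8]([c:6](cc1-c1ccnc(n1)N)[C:3](N)=O)-[c:4]1[cH:2]c(Cl)cc[c:5]1[CH3:7]`

You have three rings here, strung in a row. In the middle sits a five-membered ring holding the nitrogen N9. A single bond ties it on one side to a six-membered ring with two ring nitrogens and an amino group, and on the other side C8 is bonded to C4 of a six-membered carbon ring that carries a chlorine. Here is the drawing: `[CH3:10][n:9]1[c:8]([c:6](cc1-c1ccnc(n1)N)[C:3](N)=O)-[c:4]1[cH:2]c(Cl)cc[c:5]1[CH3:7]`. A neural network potential named OrbMol v2 supplied both energies and geometries. The bond that carries the motion is C4-C8, between the five-membered ring and the chlorinated ring. Which motion are you watching? No bond forms or breaks: this is a biaryl-type turn through the plane.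

The forecaster saw only the drawing and the motion, and began by counting the neighbours of the moving bond: all but one of the flanking positions held a group, C2 had just its hydrogen, and the chlorine seemed too far out to matter. It reasoned that the rings had to start almost at right angles, as any approach to one plane brought groups into contact and conjugation across the bond could not pay for it, though the lone H2 allowed a small departure. It judged the methyl on C5 pointing at the methyl on N9 to be the main contact in the passage, two methyls pressed together with only bending as an escape. H2 against the carboxamide on C6 looked milder, as C3 and its amide could turn out of the ring plane at some cost in conjugation. The wider exterior angles of the five-membered ring splayed its groups away from the incoming ring, and C4-C8 could stretch while both rings buckled, which promised some relief. Even so, the forecaster held that the methyl contact dominated, and it called for a high barrier and slow rotation.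

Now for the calculation, and first the neighbours of the bond. Around C4-C8, C5 bears a methyl group, C2 bears a hydrogen, C6 bears an acyl carbon and N9 bears a methyl group. Going through the plane brings C5 past N9 and C2 past C6. A second flat form, C5 beside C6, was left out.

How far does the bond turn? The twist about C4-C8 runs from about 80° through 15° at the saddle to about 90°. For the twist at the start the forecast was 78°, about 2° too narrow. At the transition state the torsion angle C5-C4-C8-C6 comes to 173°. What does the passage look like at its tightest? At the transition state, where C5 meets N9, H7···H10 is down to 1.97 Å. Where C2 passes C6, H2···C3 closes to 2.18 Å at the transition state. At the transition state C4-C8 measures 1.50 Å; it is 1.48 Å at the start and 1.48 Å at the end. The angle C5-C4-C8 passes from 120° through 131° at the transition state to 120°. A turn about C6-C3 comes with the motion. The potential approximates ωB97M-V with def2-TZVPD. With that footing, you can turn to the energies.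

How much does the passage cost? Values are gas-phase electronic energy, counted from the starting form, if nothing else is said. You pay a climb of 27.4 kcal/mol in electronic energy to the saddle point. One starting conformer lies behind the barrier. For the barrier in electronic energy the guess stood at 24.0 kcal/mol, 3.4 kcal/mol too low. Corrections for vibration then give a barrier of 29.7 kcal/mol in free energy at 298 K, low modes after Grimme. And where does the journey finish? Counted from the start, the final form is 1.0 kcal/mol higher in electronic energy. From there you face 26.4 kcal/mol in electronic energy for the reverse step. In free energy at 298 K, the end minus the start is 0.7 kcal/mol.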